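`C/[CH:9]=[CH:2]/[CH2:4][O:8]/[CH:5]=[CH:1]/c1cccnc1`

The six atoms in which the bonds change form a chain in the reactant: C1, C5, O8, C4, C2 and C9. In `C/[CH:9]=[CH:2]/[CH2:4][O:8]/[CH:5]=[CH:1]/c1cccnc1` this chain is open between its two ends, C1 and C9. C1 bears the pyridyl ring and is drawn with a double bond to C5; C5 is joined to the ether oxygen O8; O8 is joined to the methylene carbon C4; C4 is bonded to C2, which is drawn with a double bond to C9, the carbon that carries the methyl group. In the product `C[C@H:9]([CH:2]=[CH2:4])[C@H:1](c1cccnc1)[CH:5]=[O:8]` the chain is joined at its ends and cut at the oxygen. C1-C9 forms. O8-C4 breaks. C5-O8 rises to a double bond, that of the aldehyde, and C4-C2 rises to a double bond, that of the vinyl group. C1-C5 drops to a single bond, and C2-C9 drops to a single bond. C1 and C9 become stereocentres. At the transition state the reacting atoms form a ring of six atoms, and its computed shape is a chair.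

The drawn structures leave several things open. Do the making of the carbon-carbon bond and the loss of the carbon-oxygen bond go together, or one after the other? Where on the path does the transition state lie? How high is the barrier?

Two conventions are needed for what follows. Throughout, by bond order is meant the Wiberg bond order in the IAO basis. In addition, energies are given in electronic energy at B3LYP-D3(BJ)/def2-SVP in the gas phase, unless something else is named, and a barrier is counted from the minimum at the reactant end of the path.

The path is followed from the reactant end, and the two things to look at in the molecule are the gap between the chain ends and the ether bond at the methylene carbon. According to the calculation, at 2% of the stretch of the path in which the bonds change the electronic energy at B3LYP-D3(BJ)/def2-SVP in the gas phase is 11.6 kcal/mol above the minimum at the reactant end of the path, with C1-C9 at 2.71 Å (bond order 0.04), O8-C4 at 1.49 Å (0.86).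

The question of sequence can be put next, and the computed bond orders settle it: along the path O8-C4 changes before C1-C9. The location of each change is given separately. For the ether bond, O8-C4 reaches half of its change at 32% of the stretch of the path in which the bonds change. For the new carbon-carbon bond, C1-C9 reaches half of its change at 60% of that stretch.

Where does the saddle point stand among these marks? In the computed profile, the transition state comes at 40% of that stretch. By the same criterion of bond change, judged by how far the bond changes have come, the transition state is central. The top of the profile corresponds to a barrier of 24.1 kcal/mol in electronic energy above the minimum at the reactant end of the path at B3LYP-D3(BJ)/def2-SVP in the gas phase. A single-point evaluation on the same geometries yields a barrier of 29.8 kcal/mol in electronic energy above the minimum at the reactant end of the path at ωB97M-V/def2-TZVP//B3LYP-D3(BJ)/def2-SVP in the gas phase.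

Beyond the saddle point the same two distances remain the things to watch, now on the product side of the path. There, at 76% of the stretch of the path in which the bonds change the electronic energy at B3LYP-D3(BJ)/def2-SVP in the gas phase is 13.6 kcal/mol above the minimum at the reactant end of the path, with C1-C9 at 1.99 Å (bond order 0.67), O8-C4 at 2.39 Å (0.07).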